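`CC(=O)O/[CH:7]=[CH:8]/[CH:2]=[CH:3]/C.C[C:6]#[C:5]C#N`

Notes to self, so I can find this again: the ring to keep in mind is the one the reacting atoms form at the saddle point, six atoms, C7, C8, C2, C3, C5 and C6, in the reaction `CC(=O)O/[CH:7]=[CH:8]/[CH:2]=[CH:3]/C.C[C:6]#[C:5]C#N>>CC(=O)O[C@H:7]1[CH:8]=[CH:2][C@@H:3](C)[C:5](C#N)=[C:6]1C`.

Reading the left side: the chain runs C7, C8, C2, C3, with double bonds drawn at C8-C7 and C3-C2 and a single bond drawn at C2-C8. C7 carries the oxygen of the acetate ester, and C3 carries a methyl group. In the other molecule, C5 carries the cyano group and C6 carries a methyl group, with a triple bond drawn between them.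

On the right side, C3-C5 forms and C7-C6 forms. C2-C8 rises to a double bond, while C3-C2 and C8-C7 each drop to a single bond. C5-C6 is drawn as a double bond there.

As drawn, from left to right, this step is a Diels-Alder reaction with an alkyne as the dienophile.

The geometries come from B3LYP-D3(BJ)/def2-SVP: the saddle point and the minima on both sides were optimised there, and each other level is a single point on those structures. So, for my own use, the open questions are these. How high is the barrier at the geometry's own level? What does each other level give for this saddle point? What reaction energy goes with each level? And how far does each barrier stand from the first one?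

Here the level is B3LYP-D3(BJ)/def2-SVP in the gas phase, energies are told in electronic energy and a barrier is measured from the separated molecules, save where something else is named.

The starting number is a barrier that comes to 14.2 kcal/mol in electronic energy above the separated molecules at B3LYP-D3(BJ)/def2-SVP in the gas phase. Keeping the functional and changing the basis set leaves a barrier that comes to 17.6 kcal/mol in electronic energy above the separated molecules at B3LYP-D3(BJ)/def2-TZVP//B3LYP-D3(BJ)/def2-SVP in the gas phase. A different functional with a different basis set gives a barrier that comes to 18.9 kcal/mol in electronic energy above the separated molecules at M06-2X/6-311+G(d,p)//B3LYP-D3(BJ)/def2-SVP in the gas phase. The remaining functional, on the basis set of the geometry, comes with a barrier that comes to 18.8 kcal/mol in electronic energy above the separated molecules at ωB97X-D/def2-SVP//B3LYP-D3(BJ)/def2-SVP in the gas phase.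

Now the reaction energies, in the same order. The step starts from a -58.3 kcal/mol reaction energy in electronic energy between the separate, relaxed molecules of the two sides at B3LYP-D3(BJ)/def2-SVP in the gas phase. Next on my page is a -52.7 kcal/mol reaction energy in electronic energy between the separate, relaxed molecules of the two sides at B3LYP-D3(BJ)/def2-TZVP//B3LYP-D3(BJ)/def2-SVP in the gas phase. Then comes a -59.4 kcal/mol reaction energy in electronic energy between the separate, relaxed molecules of the two sides at M06-2X/6-311+G(d,p)//B3LYP-D3(BJ)/def2-SVP in the gas phase. The page closes with a -65.4 kcal/mol reaction energy in electronic energy between the separate, relaxed molecules of the two sides at ωB97X-D/def2-SVP//B3LYP-D3(BJ)/def2-SVP in the gas phase.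

How far does each single point stand from the geometry's own level? Taking the same functional with the other basis set, from B3LYP-D3(BJ)/def2-SVP to B3LYP-D3(BJ)/def2-TZVP//B3LYP-D3(BJ)/def2-SVP the barrier, counted from the separated molecules, rises by 3.4 kcal/mol; both barriers are in electronic energy in the gas phase. For the next pair of names, from B3LYP-D3(BJ)/def2-SVP to M06-2X/6-311+G(d,p)//B3LYP-D3(BJ)/def2-SVP the barrier, counted from the separated molecules, rises by 4.7 kcal/mol; both barriers are in electronic energy in the gas phase. And for the remaining single point, from B3LYP-D3(BJ)/def2-SVP to ωB97X-D/def2-SVP//B3LYP-D3(BJ)/def2-SVP the barrier, counted from the separated molecules, rises by 4.6 kcal/mol; both barriers are in electronic energy in the gas phase.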